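`CC(C)(C)/[CH:1]=[N+:6](/C)[O-:8].C1[CH:2]=[CH:7]1>>CC(C)(C)[C@@H:1]1[N:6](C)[O:8][C@@H:7]2C[C@H:2]12`

`C/[CH:1]=[N+:6](/C)[O-:8].C1[CH:2]=[CH:7]1>>C[C@H:1]1[N:6](C)[O:8][C@H:7]2C[C@@H:2]12`

Each of the two reactions drawn here, read from left to right, is a 1,3-dipolar cycloaddition of a nitrone to an alkene.

Swap the tert-butyl group on C1 of the nitrone for a methyl group and the tert-butyl member becomes the methyl member; that is the one change between the two drawings. Everything else is shared. Each nitrone has a three-atom unit, C1, N6 and O8, with a methyl group on N6, a hydrogen on C1, a formal plus charge on N6 and a formal minus charge on O8. The partner in both is cyclopropene, a three-membered ring whose double bond runs between C2 and C7, with a methylene carbon closing the ring. Two new bonds form: C1-C2 and O8-C7. C1-N6 drops to a single bond, and C2-C7 drops to a single bond; no bond breaks as drawn. The changed group stands directly on a reacting atom: C1 is the carbon that takes on the new bond to C2. Each product is neutral, with a five-membered ring of C1, N6, O8, C7 and C2, and that ring shares the C2-C7 edge with the three-membered ring. N6 keeps its methyl group, and C1 keeps the tert-butyl group in one product and the methyl group in the other.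

Gaps of 1.0 kcal/mol or less are left uncalled; either member's barrier starts from the separated molecules; the barriers are given in electronic energy, in the gas phase; the energies at both levels rest on the geometries optimised at B3LYP-D3(BJ)/def2-SVP. Each member's transition state is the exo one; the endo paths are not compared here.

For the tert-butyl member the barrier at B3LYP/def2-SVP is 17.8 kcal/mol, for the methyl member it is 11.2 kcal/mol: the two lie 6.6 kcal/mol apart, and the methyl member has the lower barrier.

The tert-butyl member comes to a barrier of 9.4 kcal/mol at B3LYP-D3(BJ)/def2-SVP, the methyl member to one of 4.3 kcal/mol: the methyl member has the lower barrier, by 5.1 kcal/mol.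

With the change of level the tert-butyl member's barrier moves by -8.4 kcal/mol and the methyl member's by -6.9 kcal/mol: the gap (the methyl member's barrier less the tert-butyl member's) goes from -6.6 kcal/mol to -5.1 kcal/mol and so moves by 1.5 kcal/mol.

Across 161 counted pairs of 208 reactions in this class, the median size of a barrier's move is 8.5 kcal/mol, that of a gap's move 0.6 kcal/mol; 1.1 kcal/mol or less is the move of eight gaps in ten; 95 of the pairs have a gap that is called at B3LYP/def2-SVP: at B3LYP-D3(BJ)/def2-SVP the order is kept in 84 of these, turned round in none and too close to call in 11; this pair is among those counted.

If a further pair of this class is in question, take the gap at B3LYP/def2-SVP as the estimate of the gap at B3LYP-D3(BJ)/def2-SVP, usually to within 1.1 kcal/mol; a single barrier is another matter: its median move, 8.5 kcal/mol, is at least twice the gap's, 0.6 kcal/mol; these numbers are on the change of level alone, not on how true either level is.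

The gap of this pair moves by 1.5 kcal/mol, which lies beyond the 1.1 kcal/mol that covers eight cases of ten; the pair's order holds: the methyl member has the lower barrier at B3LYP/def2-SVP and at B3LYP-D3(BJ)/def2-SVP.

How often such an estimate holds was counted on some computed cases of the class; for further cases it may hold less often.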